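Could you take me through `Fc1cc(F)cc([C:9]([CH:6]=[C:7]=[O:8])=[O:3])c1.C[C:5]#[CH:4]>>C[c:5]1[o:3][c:9](-c2cc(F)cc(F)c2)[cH:6][c:7](=[O:8])[cH:4]1`: how high is its barrier, and what does its transition state look like?

The forecaster reasoned that C7 would be the most electrophilic site in the drawing, bound to O8 and conjugated to the aryl ketone. It reasoned that C4 would be the nucleophilic end of the alkyne, since the methyl group on C5 could stabilize positive character developing there.

Let us set those thoughts beside the drawing and go through it slowly, atom by atom.

As drawn, from left to right, this step is a [4+2] cycloaddition of an alpha-oxoketene with an alkyne to a 4H-pyran-4-one.

Partner A is `[O:8]=[C:7]=[CH:6][C:9](=[O:3])c1cc(F)cc(F)c1`, which bears O3, C6, C7, O8 and C9, and partner B is `[CH:4]#[C:5]C`, which bears C4 and C5.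

In partner A, O3 is the carbonyl oxygen, double-bonded to C9. C9 also carries the difluorophenyl ring and is joined to C6. C6 bears one hydrogen and is double-bonded to C7, and C7 is double-bonded to O8, which makes up the ketene end of the molecule. In partner B, C4 is the terminal alkyne carbon with its one hydrogen, C5 is the internal carbon with the methyl group, and the two are triply bonded.

Now follow these atoms into the product. Two bonds form, O3-C5 and C7-C4, so the chain from partner A and the pair from partner B join end to end. The ring of the product has six atoms, one of them oxygen. O8 stays outside it as the carbonyl oxygen on C7. In the product as drawn, C9-C6 rises to a double bond, O3-C9 and C6-C7 drop to single bonds, and the triple bond C5-C4 drops to a double bond.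

With that map in hand, we can return to the forecast. The forecaster inferred that bonding would start at C7-C4 and that O3 would close onto C5 later. It expected C7-C4 to be the shorter of the two at the saddle point, while O3-C5 should lag by a clear stretch. The forecaster judged that an alkyne with no activating group would be a poor cycloaddition partner next to an alkene; it guessed its barrier on that ground. The forecaster reasoned that a strongly downhill reaction would push the saddle point toward the reactant side, and it concluded that the transition state would be early.

Now we can turn to the calculation.

What follows is electronic energy at ωB97M-V/def2-TZVP on geometries from B3LYP-D3(BJ)/def2-SVP in the gas phase wherever nothing else is named, with each barrier counted from the separated molecules.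

Comparing the two sides of the drawing, we meet a reaction energy in electronic energy between the separate, relaxed molecules of the two sides at ωB97M-V/def2-TZVP//B3LYP-D3(BJ)/def2-SVP in the gas phase that comes to -57.6 kcal/mol.

Next comes the climb itself, which we can follow through several methods on one set of structures.

Keeping the structures of the saddle point and of the minima on both sides as B3LYP-D3(BJ)/def2-SVP gave them, the barrier in electronic energy above the separated molecules in the gas phase is 11.7 kcal/mol at B3LYP-D3(BJ)/def2-SVP, 15.3 kcal/mol at B3LYP/6-31G(d), 10.8 kcal/mol at PBE0-D3(BJ)/def2-SVP, 13.3 kcal/mol at PBE0-D3(BJ)/def2-TZVP and 19.4 kcal/mol at ωB97M-V/def2-TZVP.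

The blind forecast of 23.0 kcal/mol for the barrier in electronic energy above the separated molecules at ωB97M-V/def2-TZVP//B3LYP-D3(BJ)/def2-SVP in the gas phase lies 3.6 kcal/mol over the calculated value.

How is the cost of that climb shared between the two molecules? The 19.9 kcal/mol of electronic energy to distort partner A, the 8.7 kcal/mol of electronic energy to distort partner B and the electronic interaction energy of -16.9 kcal/mol between them add up to the barrier of 11.7 kcal/mol in electronic energy above the separated molecules at B3LYP-D3(BJ)/def2-SVP in the gas phase.

Then there are the frontier orbitals of the two separate molecules. The gap from the HOMO of partner B to the LUMO of partner A at B3LYP-D3(BJ)/def2-SVP, 5.1 eV, is smaller than the gap from the HOMO of partner A to the LUMO of partner B at B3LYP-D3(BJ)/def2-SVP, 8.6 eV.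

Now for the saddle point itself, taking the two new bonds one at a time. The optimised structure has C7-C4 measuring 1.96 Å at the transition state.

The forecast of 2.10 Å for C7-C4 is 0.14 Å longer than the calculated value and counts as a hit.

The other forming bond shows O3-C5 measuring 2.37 Å.

The forecast of 2.60 Å for O3-C5 is 0.23 Å longer than the calculated value.

For scale, the finished ring has O3-C5 measuring 1.36 Å at the product end of the path and C7-C4 measuring 1.47 Å.

Lengths are one ruler; electrons give us a second one.

By bond order is meant the Wiberg bond order in the IAO basis, by charge the IAO charge, at B3LYP-D3(BJ)/def2-SVP.

The bond order of C7-C4 at the transition state, 0.41, is larger than that of O3-C5, 0.11. C7-C4 has made 38% of its change in bond order at the transition state, and O3-C5 has made 10% of its change in bond order. The two forming bonds have made 24% of their change in bond order on average. One figure for the balance between the two forming bonds is a synchronicity of 0.42 at the transition state.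

Among the bonds already present in the partners, the saddle point holds a bond order of 1.21 for C9-C6 at the transition state, a bond order of 1.42 for C6-C7 and a bond order of 2.43 for C5-C4.

Charge moves between the molecules as well. Partner A has taken up 0.24 e of charge at the transition state, and partner B has given up 0.24 e of charge at the transition state.

What, then, is the look of the transition state?

The blind forecast that the transition state would be early holds: this is an early transition state.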